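Which bonds are made and which are lost in the step `[CH2:2]=[CH:5][CH:8]=[O:7].C1C[CH:4]=[CH:6]1>>C1C[C@H:4]2[O:7][CH:8]=[CH:5][CH2:2][C@@H:6]12`? In the aldehyde `[CH2:2]=[CH:5][CH:8]=[O:7]`, the carbonyl carbon C8 carries one hydrogen and is bonded to O7 and C5, and C5 is doubly bonded to the methylene end C2. In `[CH:4]1=[CH:6]CC1`, a four-membered ring, the double-bond carbons C4 and C6 each carry one hydrogen and one ring methylene group. As drawn, from left to right, this step is a hetero-Diels-Alder reaction of a heterodiene with an alkene. The heterodiene is the chain of C2, C5, C8 and O7, and the alkene part is C6-C4. The product side holds one molecule, `[CH:5]1=[CH:8][O:7][C@@H:4]2CC[C@@H:6]2[CH2:2]1`, with a six-membered ring of C4, O7, C8, C5, C2 and C6, which shares C6-C4 with the four-membered ring. Two bonds form: C2-C6 and O7-C4. No bond breaks as drawn. C8-O7 drops to a single bond, C2-C5 drops to a single bond, and C6-C4 drops to a single bond. C5-C8 rises to a double bond. O7 is the ring oxygen between C8 and C4, and C2 is a methylene group between C5 and C6.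

The energies are electronic, in the gas phase; a reaction energy is the difference between the separate, relaxed molecules of the two sides; one set of geometries, optimised at B3LYP-D3(BJ)/def2-SVP, serves both levels. At B3LYP-D3(BJ)/def2-SVP this step's reaction energy is -37.0 kcal/mol; at B3LYP-D3(BJ)/def2-TZVP it is -29.7 kcal/mol; that is a shift of +7.3 kcal/mol. Within the class, over 174 counted steps, the same change of level shifts the reaction energy by +7.1 kcal/mol in the median, by +6.6 kcal/mol to +7.9 kcal/mol in eight of ten; among those counted, this step lies inside that span. With a further step of this class in hand, the class's rule gives its reaction energy at B3LYP-D3(BJ)/def2-TZVP as the one at B3LYP-D3(BJ)/def2-SVP plus 7.1 kcal/mol, give or take 0.8 kcal/mol, as far as that span reaches from the median; the margin is on the shift between the two levels alone, not on how accurate either level is. On this step: -37.0 kcal/mol plus 7.1 kcal/mol gives -29.9 kcal/mol, against -29.7 kcal/mol at B3LYP-D3(BJ)/def2-TZVP; the difference, 0.2 kcal/mol, is inside the margin.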